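`CCC[CH2:5][OH:1].Clc1ccc([N:6]=[CH2:7])cc1>>CCC[CH:5]=[O:1].Clc1ccc([NH:6][CH3:7])cc1`

`CCC[CH2:5][OH:1].Fc1cc(F)cc([N:6]=[CH2:7])c1>>CCC[CH:5]=[O:1].Fc1cc(F)cc([NH:6][CH3:7])c1`

The two reactions drawn here belong to one class: read from left to right, each is an uncatalysed transfer of two hydrogens from an alcohol to an imine.

Both the 4-chlorophenyl member and the 3,5-difluorophenyl member start from the same alcohol, butanol: a straight chain of four carbons ending in C5, which carries H5 and the hydroxyl oxygen O1, and O1 carries H1. Both also use the same kind of partner, an imine, with a methylene carbon C7 double-bonded to the nitrogen N6. The reacting atoms are the same six in each. On the alcohol side, H5-C5 breaks and O1-H1 breaks. On the imine side, H5-C7 forms and H1-N6 forms. Two bonds form and two break, and both hydrogens end up on the imine: H5 on carbon, H1 on nitrogen. C5-O1 rises to a double bond and C7-N6 drops to a single bond.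

The one thing that differs is the aryl ring bonded to N6. This ring sits directly on a reacting atom, and its halogens stand further off, on ring carbons, with no bond to them changing. The 4-chlorophenyl member has one chlorine on the ring carbon opposite the one bonded to N6. The 3,5-difluorophenyl member has two fluorines, at the two meta positions of the ring. Each reaction gives butanal, the aldehyde with its carbonyl at C5, and a secondary amine in which N6 bears the former H1, a methyl group built on C7, and the aryl ring of that member.

All barriers here are electronic energies from one level, B3LYP-D3(BJ)/def2-SVP; each structure is the one optimised in the gas phase, with the solvent model added by a single-point calculation; for either member a barrier is the height above the separated molecules; no lower barrier is named where the two lie within 1.0 kcal/mol. In the gas phase the barrier is 15.5 kcal/mol for the 4-chlorophenyl member and 14.2 kcal/mol for the 3,5-difluorophenyl member, a gap of 1.3 kcal/mol with the 3,5-difluorophenyl member as the lower. In a conductor-like polarizable continuum model of acetonitrile one finds a barrier of 17.6 kcal/mol for the 4-chlorophenyl member and of 15.9 kcal/mol for the 3,5-difluorophenyl member; between the two lies a gap of 1.7 kcal/mol, the 3,5-difluorophenyl member being the lower. The 4-chlorophenyl member's barrier moves by +2.1 kcal/mol from the gas phase to the conductor-like model of acetonitrile, the 3,5-difluorophenyl member's by +1.7 kcal/mol: the gap (the 3,5-difluorophenyl member's barrier less the 4-chlorophenyl member's) goes from -1.3 kcal/mol to -1.7 kcal/mol and so moves by 0.4 kcal/mol. Over 192 counted pairs, made of 189 reactions of this class, 1.3 kcal/mol is the median size of a barrier's move and 0.3 kcal/mol that of a gap's; eight of ten gaps move by 0.7 kcal/mol or less; of the 103 pairs whose gap is called in the gas phase, the order in the conductor-like model of acetonitrile is the same in 79, the reverse in none and too close to call in 24; the class's count takes in this pair too. Where a further pair of the class comes in, take the gap in the gas phase as the estimate of the gap in the conductor-like model of acetonitrile, usually to within 0.7 kcal/mol; the barriers themselves move at least twice as far: 1.3 kcal/mol in the median against 0.3 kcal/mol; how true the continuum model is lies outside these numbers. Here the gap moves by 0.4 kcal/mol, which is within the allowance of 0.7 kcal/mol; the pair's order holds: the 3,5-difluorophenyl member has the lower barrier in the gas phase and in the conductor-like model of acetonitrile.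

How often such an estimate holds was counted on some computed cases of the class; for further cases it may hold less often.

With the geometries unchanged, a better level, ωB97M-V/def2-TZVP, gives gas-phase barriers of 27.1 kcal/mol for the 4-chlorophenyl member and 25.2 kcal/mol for the 3,5-difluorophenyl member.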